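I look at the bonds and read them off the drawing: `C[C:9]1(C)[CH2:7][N:2](c2cccc(Cl)c2)[C:4]1=O>>C[C:9](C)=[CH2:7].O=[C:4]=[N:2]c1cccc(Cl)c1`. C9-C4 breaks. C7-N2 breaks. C9-C7 rises to a double bond, and N2-C4 rises to a double bond. Now the reactant itself. It is a four-membered ring of C4, N2, C7 and C9. C4 carries the carbonyl oxygen. N2 carries the chlorinated aryl ring. C9 carries two methyl groups, and C7 is the ring's methylene. Two molecules come out: C9 and C7 end up in the alkene, N2 and C4 in the isocyanate. As drawn, from left to right, this step is a [2+2] cycloreversion of a beta-lactam to an alkene and an isocyanate.

Now I fix the structures. The saddle point and the minima on both sides were optimised at B3LYP-D3(BJ)/def2-SVP, and every other level here is a single point on those structures. I have three questions. How high is the barrier? What does the reaction energy come to? How far do these numbers differ from level to level? I take them one level at a time.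

Here the level is B3LYP-D3(BJ)/def2-SVP in the gas phase, energies are told in electronic energy and a barrier is measured from the reactant at its lowest located minimum, save where something else is named. I start where the structures were made. The calculation finds a 57.5 kcal/mol barrier in electronic energy above the reactant at its lowest located minimum at B3LYP-D3(BJ)/def2-SVP in the gas phase. For the full step, from the reactant to the two products, I get a 19.7 kcal/mol reaction energy in electronic energy between the separate, relaxed molecules of the two sides at B3LYP-D3(BJ)/def2-SVP in the gas phase.

Next I drop the dispersion term and keep the basis set. That level yields a 57.4 kcal/mol barrier in electronic energy above the reactant at its lowest located minimum at B3LYP/def2-SVP//B3LYP-D3(BJ)/def2-SVP in the gas phase. For the full step I read a 12.9 kcal/mol reaction energy in electronic energy between the separate, relaxed molecules of the two sides at B3LYP/def2-SVP//B3LYP-D3(BJ)/def2-SVP in the gas phase. I set the two barriers side by side. At B3LYP-D3(BJ)/def2-SVP, in electronic energy, the D3(BJ) dispersion term moves the barrier, counted from the reactant at its lowest located minimum, by 0.1 kcal/mol: the two values count as about the same.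

One level remains, again a single point on the same structures. What does it say about this step? It puts the saddle point at a 62.2 kcal/mol barrier in electronic energy above the reactant at its lowest located minimum at ωB97X-D/def2-TZVP//B3LYP-D3(BJ)/def2-SVP in the gas phase. For the full step I note a 19.3 kcal/mol reaction energy in electronic energy between the separate, relaxed molecules of the two sides at ωB97X-D/def2-TZVP//B3LYP-D3(BJ)/def2-SVP in the gas phase. Now the shift in the barrier. With B3LYP-D3(BJ)/def2-SVP as the reference, ωB97X-D/def2-TZVP//B3LYP-D3(BJ)/def2-SVP gives a barrier, counted from the reactant at its lowest located minimum, that is 4.7 kcal/mol higher, in electronic energy in the gas phase.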